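In `N#C[C:1]#[N+:6][O-:5].CC(C)N(C)[C:2]#[N:7]>>CC(C)N(C)[c:2]1[o:5][n:6][c:1](C#N)[n:7]1`, two bonds have to be made, C1-N7 and O5-C2, and the drawing shows none that breaks. The step drawn here, read from left to right, is a 1,3-dipolar cycloaddition of a nitrile oxide to a cyano group. Partner A is `N#C[C:1]#[N+:6][O-:5]`, which bears C1, O5 and N6, and partner B is `CC(C)N(C)[C:2]#[N:7]`, which bears C2 and N7. C1 and O5 are the two ends of the reacting chain of partner A, joined through N6, while N7 and C2 are the two ends of the triple bond of partner B. C1 carries a cyano group, and C2 carries an amino nitrogen with a methyl and an isopropyl group. C1-N6 and N7-C2 are both drawn as triple bonds. The product is a ring of five atoms bearing the cyano group and the amino group.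

Three questions are open. Do C1-N7 and O5-C2 form in a single event, and does either one come first? Which partner gives electrons to the other? What does it cost to bend each partner into shape?

Throughout, by bond order is meant the Wiberg bond order in the IAO basis, by charge the IAO charge, at B3LYP-D3(BJ)/def2-SVP. The optimised saddle point has 1.93 Å for C1-N7 and 2.67 Å for O5-C2 at the transition state. How far has each new bond come? The calculation finds a C1-N7 bond order of 0.37 and an O5-C2 bond order of 0.09. Of the bonds present in the reactants, the saddle point shows a C1-N6 bond order of 1.95, an N7-C2 bond order of 2.49 and an N6-O5 bond order of 1.41. Measured against the whole path, C1-N7 has made 30% of its change in bond order, and O5-C2 has made 8% of its change in bond order. Along the path C1-N7 changes before O5-C2, and along the path the bonds change in one stage. Where on the path does the saddle point lie? The two forming bonds have made 19% of their change in bond order on average at the transition state, and this is an early transition state.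

Now the direction of electron flow. Partner B has given up 0.22 e of charge at the transition state, and partner A has taken up 0.22 e of charge at the transition state. On the orbital side, the gap from the HOMO of partner A to the LUMO of partner B at B3LYP-D3(BJ)/def2-SVP, 9.3 eV, is larger than the gap from the HOMO of partner B to the LUMO of partner A at B3LYP-D3(BJ)/def2-SVP, 4.2 eV.

How high is the climb? Here, unless something else is named, barriers are counted from the separated molecules and given in electronic energy, in the gas phase, at B3LYP-D3(BJ)/def2-TZVP//B3LYP-D3(BJ)/def2-SVP. The calculation gives a barrier of 11.0 kcal/mol at B3LYP-D3(BJ)/def2-TZVP//B3LYP-D3(BJ)/def2-SVP in the gas phase, in electronic energy, above the separated molecules. For the cost of bending the partners, the split is available with the smaller basis: the 23.3 kcal/mol of electronic energy to distort partner A, the 1.5 kcal/mol of electronic energy to distort partner B and the electronic interaction energy of -16.0 kcal/mol between them add up to the barrier of 8.8 kcal/mol in electronic energy above the separated molecules at B3LYP-D3(BJ)/def2-SVP in the gas phase. Where does the step end? The path closes with a reaction energy of -55.3 kcal/mol at B3LYP-D3(BJ)/def2-TZVP//B3LYP-D3(BJ)/def2-SVP in the gas phase, in electronic energy, between the separate, relaxed molecules of the two sides. With the geometries unchanged, a better level, ωB97M-V/def2-TZVP, gives this step a reaction energy of -68.7 kcal/mol.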